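The bonds to be made and broken can be read from `COC(=O)[C@@:1]12C=[C:8](C(=O)N(C)C)[C@@H:10]([N:2]=[N:9]1)[N:6]=[N:7]2>>COC(=O)[c:1]1c[c:8](C(=O)N(C)C)[cH:10][n:2][n:9]1.[N:6]#[N:7]`: C1-N7 and N6-C10 break, and no new bond joins two atoms that were apart.

The step drawn here, read from left to right, is a retro-Diels-Alder loss of dinitrogen from the bicyclic adduct of an azine and an alkyne.

The left side is a single bicyclic molecule with two bridgehead carbons, C1 and C10. Three bridges of two atoms each join them. In one, N9 is bonded to C1 and N2 to C10. In another, N7 is bonded to C1 and N6 to C10. In the third, an unlabelled carbon bearing one hydrogen is bonded to C1, and C8 is bonded to C10. Each nitrogen bridge is drawn with a nitrogen-nitrogen double bond, and the carbon bridge with a carbon-carbon double bond. C1 carries the methyl ester group and has no hydrogen. C10 carries one hydrogen. C8 carries the dimethylamide group. C1 and C10 are drawn as stereocentres on the left, and neither is one on the right.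

The right side holds two molecules. One is dinitrogen, `[N:6]#[N:7]`, made of N6 and N7: the double bond N7-N6 of the left side is its triple bond. The other is the pyridazine `COC(=O)[c:1]1c[c:8](C(=O)N(C)C)[cH:10][n:2][n:9]1`. Its six-membered ring holds the two remaining bridges, with N2 and N9 as adjacent ring nitrogens. In that ring C1-N9, C10-N2 and C10-C8, drawn as single bonds on the left, gain double-bond character.

Electronic energies in the gas phase are used throughout; reaction energies are differences between the separate, relaxed molecules of the two sides; one set of geometries, optimised at B3LYP-D3(BJ)/def2-SVP, serves both levels. The reaction energy of this step is -65.1 kcal/mol at B3LYP/def2-SVP, -59.8 kcal/mol at B3LYP-D3(BJ)/def2-SVP: the reaction energy shifts by +5.3 kcal/mol. Within the class, over 44 counted steps, the shift has a median of +5.1 kcal/mol, eight of ten from +5.0 kcal/mol to +5.3 kcal/mol; among those counted, this step lies at the upper end of that span. Given a further step of the class, the reaction energy at B3LYP-D3(BJ)/def2-SVP is estimated as the one at B3LYP/def2-SVP plus 5.1 kcal/mol, with a margin of 0.2 kcal/mol, that span's farthest reach from its median; the margin is on the shift between the two levels alone, not on how accurate either level is. This step by the rule: -65.1 kcal/mol plus 5.1 kcal/mol comes to -60.0 kcal/mol; the value computed at B3LYP-D3(BJ)/def2-SVP is -59.8 kcal/mol; the difference, 0.2 kcal/mol, is inside the margin.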